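Problem. A single molecule splits into two in the step `C[N:6]([CH3:4])[CH2:9][NH:3]N>>C[N:6]=[CH2:9].N[NH:3][CH3:4]`. For the convention of the answer, barriers are counted from the reactant as the data set optimised it on its own; unless something else is named they are given in electronic energy, in the gas phase, at B3LYP-D3/TZVP. The RGD1 data set reports no path followed from this saddle point at a DFT level; it assigned the saddle point to this reaction with a trained classifier; the energies, at B3LYP-D3/TZVP, are the set's own, and the bond orders and charges are ours, at B3LYP-D3(BJ)/def2-SVP on the set's geometries. How high is the barrier, and where between the two sides does the transition state lie?

Solution. Read the drawn structures to begin with. In the reactant `C[N:6]([CH3:4])[CH2:9][NH:3]N`, N6 carries two methyl groups, one of them C4, and the methylene carbon C9. C9 in turn is bonded to N3, the inner nitrogen of the hydrazine end. In the products, `[CH2:9]=[N:6]C` and `[CH3:4][NH:3]N`, the methyl carbon C4 sits on N3. So C4-N3 forms, C4-N6 breaks and C9-N3 breaks, while C9-N6 rises to a double bond. The four reacting atoms N6, C4, N3 and C9 make up a ring of four at the saddle point.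

What would one guess from this alone? The forecaster reasoned that a methyl carbon shared between two nitrogens only one carbon apart would be costly to arrange. It reasoned that carbon, unlike hydrogen, should have no easy means of softening such three-centre bonding. The forecaster thought that the lone pair on N6 would help a little by feeding the developing double bond to C9, and it expected the four-membered core to decide the cost all the same. The barrier was therefore expected to be well above that of ordinary polar steps.

For this step the calculation gives a barrier of 83.7 kcal/mol in electronic energy at B3LYP-D3/TZVP in the gas phase (above the reactant as the data set optimised it on its own). On the height of the barrier: the blind forecast of 58.0 kcal/mol for the barrier in electronic energy at B3LYP-D3/TZVP in the gas phase (above the reactant as the data set optimised it on its own) came out 25.7 kcal/mol too low. The calculation also gives a 14.7 kcal/mol reaction energy in electronic energy at B3LYP-D3/TZVP in the gas phase (between the molecules of the two sides, each as the data set optimised it on its own). For the back reaction it gives a reverse barrier of 69.0 kcal/mol in electronic energy at B3LYP-D3/TZVP in the gas phase (above the separate products, each as the data set optimised it on its own).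

Next comes the geometry of the four-membered ring. The forecaster pictured the methyl group roughly equidistant from the two nitrogens, so it expected the bond from C4 to N6 to be long. It reasoned that the bond from C9 to N3 would be helped apart by the developing double bond, and it expected that bond to be clearly stretched too, though somewhat less.

The saddle point of the calculation shows 2.03 Å for C4-N3 and 2.30 Å for C4-N6 and 1.50 Å for C9-N3 at the transition state. On the methyl bond that breaks: the forecast of 2.10 Å for C4-N6 came out 0.20 Å too short. On the bond that joins the two fragments: the forecast of 1.95 Å for C9-N3 came out 0.45 Å too long.

How far has each bond changed at the saddle point? For the terms used, by bond order is meant the Wiberg bond order in the IAO basis, by charge the IAO charge, at B3LYP-D3(BJ)/def2-SVP on the data set's geometries. For the methyl carbon, C4-N3 stands at 43% of its change in bond order at the transition state, and C4-N6 stands at 58% of its change in bond order. For the link between the fragments, C9-N3 stands at 11% of its change in bond order. The calculation finds a C9-N3 bond order of 0.91 and a C9-N6 bond order of 1.14. Against the two methyl bonds: at the transition state, C9-N3 is less advanced than C4-N3, and at the transition state, C9-N3 is less advanced than C4-N6. Over the whole ring, on average the three forming and breaking bonds stand at 38% of their change in bond order at the transition state. On the position asked for in the problem, the transition state is early.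

In short: a barrier of 83.7 kcal/mol in electronic energy at B3LYP-D3/TZVP in the gas phase (above the reactant as the data set optimised it on its own); an early transition state.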